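`C/[C:6]([CH3:5])=[CH:1]/[CH:7]=[N:8]/c1ccccc1F`

Take nothing beyond the drawing to begin with. C6 carries two methyl groups, and one of them is C5, with H5 on it. C6 is double-bonded to C1, C1 is joined to C7, and C7 is double-bonded to N8, which bears an aryl ring with a fluorine on it. Written out, the step is `C/[C:6]([CH3:5])=[CH:1]/[CH:7]=[N:8]/c1ccccc1F>>C[C:6](=[CH2:5])/[CH:1]=[CH:7]\[NH:8]c1ccccc1F`.

The step drawn here, read from left to right, is a [1,5] sigmatropic shift of hydrogen from a methyl group, cis to the imine carbon and facing the lone pair of nitrogen, to the nitrogen of a 1-azadiene, giving a dienamine.

H5-C5 breaks and H5-N8 forms. In the drawn structures, C5-C6 rises to a double bond and C1-C7 rises to a double bond, while C6-C1 drops to a single bond and C7-N8 drops to a single bond.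

What should a reader of these structures suppose? The forecaster reasoned that H5 would sit partway between C5 and N8 at a single transition state, so that the path should run in one stage. The forecaster expected the two bonds to change together, with neither clearly preceding the other. The forecaster reasoned that the product would give up a trisubstituted alkene for a terminal methylene; that should leave the step roughly level in energy and the transition state central. The forecaster thought nitrogen would accept hydrogen better than carbon. The lone pair and the aryl group on N8 should ease the transfer, and that should put the barrier below that of an all-carbon chain.

Now for the test of all this. Here the level is B3LYP-D3(BJ)/def2-SVP in the gas phase, energies are told in electronic energy and a barrier is measured from the minimum at the reactant end of the path, save where something else is named. By bond order is meant the Wiberg bond order in the IAO basis, by charge the IAO charge.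

Where does H5 stand between C5 and N8? At 1% of the stretch of the path in which the bonds change, the electronic energy at B3LYP-D3(BJ)/def2-SVP in the gas phase is 8.7 kcal/mol above the minimum at the reactant end of the path, with H5-N8 at 1.93 Å (bond order 0.05), H5-C5 at 1.10 Å (0.88).

Where on that stretch does the transition state lie? The transition state comes at 44% of the stretch of the path in which the bonds change. The blind forecast that the transition state would be central holds: early or late is judged here by the bond orders: on average the two forming and breaking bonds have come 52% of their way at the transition state (early under 40%, late over 60%), which makes it central; the place on the way, in per cent of the stretch, is a second measure.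

And how do H5-C5 and H5-N8 compare at that saddle point? At the transition state, H5-C5 and H5-N8 are about equally far along. What of each bond's midway mark? H5-C5 reaches half of its change at 42% of the stretch of the path in which the bonds change, and H5-N8 reaches half of its change at 44% of that stretch. The sequence: the blind forecast that the two bonds would change together along the path is left without a verdict here.

How high is the saddle point that H5 must cross? The calculation offers a barrier that comes to 28.4 kcal/mol above the minimum at the reactant end of the path, in electronic energy at ωB97M-V/def2-TZVP//B3LYP-D3(BJ)/def2-SVP in the gas phase. Beside it stands a barrier that comes to 24.7 kcal/mol above the minimum at the reactant end of the path, in electronic energy at B3LYP-D3(BJ)/def2-SVP in the gas phase. The blind forecast of 33.0 kcal/mol for the barrier in electronic energy above the minimum at the reactant end of the path at B3LYP-D3(BJ)/def2-SVP in the gas phase lies 8.3 kcal/mol over the calculated value.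

As for the profile, the blind forecast that the path would run in one stage holds: the path runs in one stage.

What has become of H5-N8 and H5-C5 past the saddle point? At 99% of the stretch of the path in which the bonds change, the electronic energy at B3LYP-D3(BJ)/def2-SVP in the gas phase is 8.0 kcal/mol above the minimum at the reactant end of the path, with H5-N8 at 1.02 Å (bond order 0.81), H5-C5 at 1.93 Å (0.05). The path goes on beyond the point at 99% of that stretch: the energy there is still 7.7 kcal/mol above the minimum at the product end of the path. The calculation gives a reaction energy of 0.3 kcal/mol between the minima at the two ends of the path, in electronic energy at B3LYP-D3(BJ)/def2-SVP in the gas phase.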